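On one side stands `N#CC/[CH:5]=[S+:1]/[O-:4]`: C5 carries a cyanomethyl group and a double bond to S1, and S1 carries O4. On the other stands a terminal alkyne, `[CH:9]#[C:3]C(F)(F)F` in one member and `[CH:9]#[C:3]C(C)(C)C` in the other. C9 bears hydrogen, and C3 bears the group that varies, trifluoromethyl or tert-butyl. Two bonds form, C5-C3 and O4-C9, and a five-membered ring closes. The change sits directly on an atom that gains a bond.

What should that group do to the barrier? From the structures one would expect the trifluoromethyl group to pull electron density from the alkyne and make it a better acceptor for the other molecule's highest occupied orbital. The tert-butyl group should do the opposite, and its three methyl groups should also stand in the way of C5 as it approaches C3. The forecaster concluded that the trifluoromethyl member would have the lower barrier. It also expected a definite gap between the two barriers, with the two effects contributing about equally.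

Barriers are counted from the separated molecules; unless something else is named they are given in electronic energy, in the gas phase, at ωB97M-V/def2-TZVP//B3LYP-D3(BJ)/def2-SVP. On the direction, the blind forecast that the trifluoromethyl member would have the lower barrier holds: the barrier in electronic energy above the separated molecules at ωB97M-V/def2-TZVP//B3LYP-D3(BJ)/def2-SVP in the gas phase for the tert-butyl member, 24.6 kcal/mol, is higher than that for the trifluoromethyl member, 16.4 kcal/mol. The blind forecast of 3.0 kcal/mol for the gap by which the trifluoromethyl member would lie below the other, both barriers taken in electronic energy above the separated molecules at ωB97M-V/def2-TZVP//B3LYP-D3(BJ)/def2-SVP in the gas phase, came out 5.2 kcal/mol too small.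

How far apart do the two barriers stand? Passing from trifluoromethyl to tert-butyl on C3, the barrier in electronic energy above the separated molecules at ωB97M-V/def2-TZVP//B3LYP-D3(BJ)/def2-SVP in the gas phase of the tert-butyl member lies 8.2 kcal/mol above that of the trifluoromethyl member.

What happens at the bond that the change touches? The group stands on C3. The next bond to ask about is C5-C3. C5-C3 at the transition state of the tert-butyl member, 2.36 Å, is longer than that bond at the transition state of the trifluoromethyl member, 2.32 Å. The other new bond, O4-C9, joins the alkyne's terminal carbon to the oxygen. In the trifluoromethyl member the saddle point has lengths of 2.32 Å for C5-C3 and 2.05 Å for O4-C9 at the transition state of the trifluoromethyl member, and in the tert-butyl member it has lengths of 2.36 Å for C5-C3 and 2.05 Å for O4-C9 at the transition state of the tert-butyl member.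

The bond orders are of Wiberg's kind, in the IAO basis, at B3LYP-D3(BJ)/def2-SVP. How evenly do the two new bonds change? The two members are about the same in the O4-C9 distance, the share of its change in bond order that C5-C3 has made and the share of its change in bond order that O4-C9 has made, all at the transition state. At the transition state of the trifluoromethyl member, C5-C3 and O4-C9 are about equally far along, and C5-C3 and O4-C9 are about equally far along at the transition state of the tert-butyl member. On the position of the saddle point, the transition state is early in both members.

Where does the step end? Each product holds the ring closed through C5-C3 and O4-C9. The reaction energy in electronic energy between the separate, relaxed molecules of the two sides at ωB97M-V/def2-TZVP//B3LYP-D3(BJ)/def2-SVP in the gas phase for the trifluoromethyl member, -62.8 kcal/mol, is lower than that for the tert-butyl member, -52.5 kcal/mol.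

What do the barriers look like at the level of the geometries themselves? The barrier in electronic energy above the separated molecules at B3LYP-D3(BJ)/def2-SVP in the gas phase for the trifluoromethyl member, 5.6 kcal/mol, is lower than that for the tert-butyl member, 13.7 kcal/mol.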